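`COCC[C@:1]1([Cl:5])[N:8]=[N:3]1`

C1-N8 and C1-N3 are the bonds that have to break in `COCC[C@:1]1([Cl:5])[N:8]=[N:3]1>>COCC[C:1][Cl:5].[N:8]#[N:3]`. As drawn, from left to right, this step is a loss of dinitrogen from a diazirine to a carbene.

What is the molecule on the left? `COCC[C:1]1([Cl:5])[N:8]=[N:3]1` is a diazirine, a ring of three atoms. Its ring carbon is C1, and its two nitrogens are N8 and N3. C1 also carries the chlorine Cl5 and a methoxyethyl chain, joined through a methylene end.

What stands on the right? Two separate molecules stand there. One is the carbene `COCC[C:1][Cl:5]`, in which C1 has two neighbours, Cl5 and the chain. The other is dinitrogen, `[N:8]#[N:3]`, made up of N8 and N3.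

Which bonds are new? No pair of atoms is bonded on the right that is unbonded on the left. N8-N3 is drawn double in the ring and triple in the dinitrogen. With C1-N8 and C1-N3 gone, C1 has no bond to nitrogen.

Only the level of the energy changes: the geometries are those of B3LYP-D3(BJ)/def2-SVP; a reaction energy is the difference between the separate, relaxed molecules of the two sides; the energies are electronic, in the gas phase. At B3LYP/def2-SVP this step's reaction energy is 11.0 kcal/mol; at B3LYP-D3(BJ)/def2-SVP it is 14.0 kcal/mol, a shift of +3.0 kcal/mol. Over 107 counted steps of this class, the same change of level shifts the reaction energy by +3.3 kcal/mol in the median, by +2.5 kcal/mol to +4.5 kcal/mol in eight of ten; among those counted, this step lies inside that span. Given a further step of the class, add 3.3 kcal/mol to the value at B3LYP/def2-SVP, and the result estimates its reaction energy at B3LYP-D3(BJ)/def2-SVP, allowing 1.2 kcal/mol, as far as that span reaches from the median; such a margin covers the move from one level to the other and says nothing of the error left at the second. This step by the rule: 11.0 kcal/mol plus 3.3 kcal/mol comes to 14.3 kcal/mol; the calculation at B3LYP-D3(BJ)/def2-SVP has 14.0 kcal/mol, a gap of 0.3 kcal/mol, inside the margin.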